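`C[Si:7](C)(C)[C@H:1]1[CH:9]=[CH:8][C:6]([N+](=O)[O-])=[CH:3]1`

A: How much does a group on C6 matter when the trimethylsilyl group moves from C1 to C9?

B: Show me the step.

A: For the nitro member it is `C[Si:7](C)(C)[C@H:1]1[CH:9]=[CH:8][C:6]([N+](=O)[O-])=[CH:3]1>>C[Si:7](C)(C)[C@@H:9]1[CH:1]=[CH:3][C:6]([N+](=O)[O-])=[CH:8]1`. The nitro member starts from `C[Si:7](C)(C)[C@H:1]1[CH:9]=[CH:8][C:6]([N+](=O)[O-])=[CH:3]1`, the methoxymethyl member from `COC[C:6]1=[CH:3][C@@H:1]([Si:7](C)(C)C)[CH:9]=[CH:8]1`. In each, Si7-C9 forms and Si7-C1 breaks in the same step.

B: Where does the varied group sit?

A: On C6. Both reactants have a five-membered ring. C6 is bonded to C3 and C8, and neither C1 nor C9 is its neighbour. C6 itself gains no bond to silicon and loses none. C6-C3 drops to a single bond and C8-C6 rises to a double bond, while elsewhere in the ring C8-C9 drops to a single bond and C1-C3 rises to a double bond.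

B: Then the barrier is open. Does a group on C6 touch it, and which of the two groups goes with which barrier?

A: Unless something else is named, an energy here is an electronic energy at ωB97M-V/def2-TZVP on geometries from B3LYP-D3(BJ)/def2-SVP in the gas phase, and a barrier is counted from the reactant at its lowest located minimum. In the calculation, going from the methoxymethyl member to the nitro member lowers the barrier in electronic energy above the reactant at its lowest located minimum at ωB97M-V/def2-TZVP//B3LYP-D3(BJ)/def2-SVP in the gas phase by 1.4 kcal/mol, from 13.6 kcal/mol to 12.2 kcal/mol.

B: Now the transition states. C6 stands two bonds from C9 and two bonds from C1. Take the forming bond: how long is Si7-C9 in each member?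

A: Si7-C9 at the transition state of the methoxymethyl member, 2.20 Å, is shorter than that bond at the transition state of the nitro member, 2.24 Å.

B: And the breaking bond, Si7-C1?

A: Si7-C1 at the transition state of the nitro member, 2.24 Å, is longer than that bond at the transition state of the methoxymethyl member, 2.20 Å.

B: How far has each bond come within a member?

A: By bond order is meant the Wiberg bond order in the IAO basis, at B3LYP-D3(BJ)/def2-SVP. In the calculation, Si7-C1 and Si7-C9 are about equally far along at the transition state of the methoxymethyl member, and Si7-C1 and Si7-C9 are about equally far along at the transition state of the nitro member.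

B: And between the two members?

A: The two members are about the same in the share of its change in bond order that Si7-C9 has made and the share of its change in bond order that Si7-C1 has made, all at the transition state, and the transition state is central in both members.

B: As drawn, each product has the connectivity of its own reactant. Where does each step end in energy?

A: The reaction energy in electronic energy between the separate, relaxed molecules of the two sides at ωB97M-V/def2-TZVP//B3LYP-D3(BJ)/def2-SVP in the gas phase for the methoxymethyl member, -0.8 kcal/mol, and that for the nitro member, 0.0 kcal/mol, are about the same.

B: And the barriers from the geometry calculation itself?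

A: The barrier in electronic energy above the reactant at its lowest located minimum at B3LYP-D3(BJ)/def2-SVP in the gas phase for the methoxymethyl member, 15.0 kcal/mol, is higher than that for the nitro member, 13.7 kcal/mol.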